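Take the reaction as drawn, `C[C:8]#[N+:7][CH-:5][C:4](C1CCCC1)=[CH2:9]>>C[C:8]1=[N:7][CH:5]=[C:4](C2CCCC2)[CH2:9]1`, and read off what sits on the reacting atoms. C8 carries a methyl group, C4 carries a cyclopentyl group, C5 carries one hydrogen, and C9 is a methylene end with two hydrogens. As drawn, from left to right, this step is a 1,5-electrocyclisation of a C-vinyl nitrile ylide.

What do you have in the reactant, `[CH2:9]=[C:4]([CH-:5][N+:7]#[C:8]C)C1CCCC1`? You have an open chain of five heavy atoms in the order C8, N7, C5, C4, C9, with the methyl group beyond C8 and the cyclopentyl group as a branch on C4. C8 and N7 share a triple bond. N7 bears a formal positive charge and C5 a formal negative charge, and a single bond joins those two atoms. C5 is in turn singly bonded to C4, and C4 and C9 share a double bond. Where are the ends of this chain? They are C8 and C9, and the reactant has no bond between them.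

Now, which bonds must change? C8-C9 forms, and it is the one bond drawn as new. No bond is drawn as breaking. C4-C9 drops to a single bond, and C5-C4 rises to a double bond. C8-N7 is drawn as a triple bond on the left and as a double bond on the right. C5-N7 is drawn as a single bond on both sides.

What is new in the product, `C[C:8]1=[N:7][CH:5]=[C:4](C2CCCC2)[CH2:9]1`? It holds a five-membered ring, closed by C8-C9. In this ring C8 bears the methyl group, C4 bears the cyclopentyl group, C5 keeps its one hydrogen and C9 its two, and neither N7 nor C5 carries a formal charge.

Both barriers count from the reactant at its lowest located minimum, at B3LYP-D3(BJ)/def2-SVP, with geometries and harmonic frequencies of that level, as an ideal gas at 298.15 K and 1 atm; in this class one molecule passes through the saddle point. The Gibbs free energy of activation is the electronic barrier plus the changes in zero-point energy and thermal enthalpy, plus the entropy term, which is minus the temperature times the change in entropy. In electronic energy 14.2 kcal/mol, in free energy 13.8 kcal/mol: this reaction's correction comes to -0.4 kcal/mol. Over 66 counted reactions of the class: a median of +0.7 kcal/mol, -0.2 kcal/mol to +1.0 kcal/mol for four in five; here it lies under that range. Among these reactions a correction of +0.7 kcal/mol brought the electronic barrier to the one in free energy, within a margin of 0.9 kcal/mol, in at least four cases in five. Here: 14.2 kcal/mol plus 0.7 kcal/mol makes 14.9 kcal/mol, against 13.8 kcal/mol computed: 1.1 kcal/mol apart, outside the margin.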